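What does the step `COC(=O)C[c:5]1nc[cH:8][n:7][n:1]1.COC[C:3]#[CH:9]>>COC[c:3]1[cH:8]cn[c:5](CC(=O)OC)[cH:9]1.[N:7]#[N:1]` make and break, atom by atom, and what stands at its reacting atoms? C5-C9 and C8-C3 have to be made; C5-N1 and N7-C8 have to be broken.

The step drawn here, read from left to right, is a Diels-Alder reaction of a triazine or pyridazine with an alkyne in which dinitrogen leaves in the same kinetic step. From the saddle point the path followed at this level leads down to the aromatic ring and dinitrogen; at the bicyclic adduct's geometry, far below the saddle point, it crosses a nearly flat shelf, falling only a little, without stopping at a minimum: on this path cycloaddition and loss of dinitrogen are one step.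

On the left stand two molecules. The first, `COC(=O)C[c:5]1nc[cH:8][n:7][n:1]1`, is a triazine: a six-membered ring of three nitrogen atoms and three carbon atoms, in which N1 and N7 are bonded to each other. The third ring nitrogen has no label and sits between C5 and an unlabelled ring carbon bearing a hydrogen, and that carbon is bonded to C8. C5 carries a methylene group linked to a methyl ester, and C8 carries a hydrogen. The second molecule, `[CH:9]#[C:3]COC`, is an alkyne with a triple bond between C3 and C9. C9 is the terminal carbon and carries a hydrogen, while C3 carries a methoxymethyl group through that group's methylene carbon.

On the right stand two molecules as well. The first, `COC[c:3]1[cH:8]cn[c:5](CC(=O)OC)[cH:9]1`, is a pyridine whose six-membered ring runs from C3 to C8, on to the unlabelled carbon and the unlabelled nitrogen, then to C5 and C9, and back to C3. C9 and its hydrogen lie between the two substituted ring carbons, C5 and C3. The second, `[N:7]#[N:1]`, is dinitrogen, made up of N1 and N7 alone and joined by a triple bond.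

By reaction energy is meant the difference between the separate, relaxed molecules of the two sides; one set of geometries, optimised at B3LYP-D3(BJ)/def2-SVP, serves both levels; the energies are electronic, in the gas phase. This step's reaction energy reads -101.4 kcal/mol at M06-2X/def2-TZVP and -102.4 kcal/mol at ωB97M-V/def2-TZVP; the shift is -1.0 kcal/mol. Over 296 counted steps of this class, shifts run from -1.8 kcal/mol to -0.9 kcal/mol in eight cases of ten, with a median of -1.4 kcal/mol; this step, one of those counted, lies inside that span. As to a further step of the class, take 1.4 kcal/mol off the value at M06-2X/def2-TZVP, and the result estimates that step's reaction energy at ωB97M-V/def2-TZVP; 0.5 kcal/mol is the margin (how far that span reaches from its median); the margin tells how well the one level can stand in for the other in this class, not how accurate either is. On this step: -101.4 kcal/mol less 1.4 kcal/mol gives -102.8 kcal/mol, where ωB97M-V/def2-TZVP gives -102.4 kcal/mol; the difference, 0.4 kcal/mol, is inside the margin; the rule aside, 1.0 kcal/mol separates the value at M06-2X/def2-TZVP from the value at ωB97M-V/def2-TZVP.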